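`Br[C:4]([CH:7]=[CH2:2])=[CH2:1].N#CCOC(=O)[CH:6]=[CH2:8]`

Which quantity changes along with the barrier when a single group on C4 of a diene is exchanged and the rest of the reaction stays as drawn? The bromo member sets out the reaction: `Br[C:4]([CH:7]=[CH2:2])=[CH2:1].N#CCOC(=O)[CH:6]=[CH2:8]>>N#CCOC(=O)[C@H:6]1[CH2:1][C:4](Br)=[CH:7][CH2:2][CH2:8]1`. Its diene is `[CH2:2]=[CH:7][C:4](=[CH2:1])Br`, its partner is the ester `[CH2:8]=[CH:6]C(=O)OCC#N`, and its product is `N#CCOC(=O)[C@@H:6]1[CH2:8][CH2:2][CH:7]=[C:4](Br)[CH2:1]1`. C2-C8 forms between a methylene end of the diene and the methylene end of the ester partner. C1-C6 forms between the other end of the diene and the carbon that bears the ester group. The two new bonds close a ring of six atoms: C1, C4, C7, C2, C8 and C6. Within that ring C4-C1 drops to a single bond, C2-C7 drops to a single bond, C8-C6 drops to a single bond, and C7-C4 rises to a double bond. At the transition state of every member the reacting atoms form a ring of six atoms.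

The ester partner is the same in every member, and the diene differs at one place. Beside the bromo diene the series holds the trifluoromethyl diene `[CH2:2]=[CH:7][C:4](=[CH2:1])C(F)(F)F`, the fluoro diene `[CH2:2]=[CH:7][C:4](=[CH2:1])F` and the chloro diene `[CH2:2]=[CH:7][C:4](=[CH2:1])Cl`. The varied group stands on C4, an atom that takes up no new bond. C4 is bonded directly to C1, whereas C2 lies two bonds away from it, through C7. The bromo, fluoro and chloro members place a halogen atom directly on C4. The trifluoromethyl member places a carbon there, and that carbon bears three fluorine atoms. In each product the group stays on C4, which is then part of the ring double bond to C7.

How high is the climb for each group? What follows is electronic energy at ωB97M-V/def2-TZVP on geometries from B3LYP-D3(BJ)/def2-SVP in the gas phase wherever nothing else is named, with each barrier counted from the separated molecules. In rising order of the barrier in electronic energy above the separated molecules at ωB97M-V/def2-TZVP//B3LYP-D3(BJ)/def2-SVP in the gas phase: the trifluoromethyl member, 14.0 kcal/mol; the bromo member, 15.7 kcal/mol, and the chloro member, 16.0 kcal/mol, about the same; the fluoro member, 17.3 kcal/mol. The series spans a range of 3.3 kcal/mol between the lowest and the highest value of the barrier in electronic energy above the separated molecules at ωB97M-V/def2-TZVP//B3LYP-D3(BJ)/def2-SVP in the gas phase in the series.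

What do the four transition states look like? Charges are IAO charges and bond orders are Wiberg bond orders in the IAO basis, at B3LYP-D3(BJ)/def2-SVP. The transition state is early in all four members. How far have the two new bonds come? In the calculation, the two forming bonds have made 34% of their change in bond order on average at the transition state of the trifluoromethyl member, and the two forming bonds have made 35% of their change in bond order on average at the transition state of the bromo member. For the two remaining dienes, the two forming bonds have made 35% of their change in bond order on average at the transition state of the chloro member, and the two forming bonds have made 36% of their change in bond order on average at the transition state of the fluoro member. How evenly do the two bonds change? The optimised structures have a synchronicity of 0.80 at the transition state of the trifluoromethyl member and a synchronicity of 0.78 at the transition state of the bromo member. The remaining pair have a synchronicity of 0.77 at the transition state of the chloro member and a synchronicity of 0.74 at the transition state of the fluoro member. For the fluoro diene, at the transition state of the fluoro member, C2-C8 is further along than C1-C6. What separates the reacting ends of C2-C8 in each structure? The geometries contain a C2-C8 distance of 2.13 Å at the transition state of the trifluoromethyl member and a C2-C8 distance of 2.11 Å at the transition state of the bromo member. The remaining pair contain a C2-C8 distance of 2.10 Å at the transition state of the chloro member and a C2-C8 distance of 2.07 Å at the transition state of the fluoro member.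

C1 is bonded to the atom that bears the group, and it takes up a new bond itself. What charge does it carry at the transition state? The computed structures carry a charge of -0.23 e on C1 at the transition state of the trifluoromethyl member and a charge of -0.25 e on C1 at the transition state of the bromo member. The two remaining structures carry a charge of -0.26 e on C1 at the transition state of the chloro member and a charge of -0.30 e on C1 at the transition state of the fluoro member. Does the charge on C1 go along with the barrier here?

Among the four members, in every pair that differs in both, the lower barrier in electronic energy above the separated molecules at ωB97M-V/def2-TZVP//B3LYP-D3(BJ)/def2-SVP in the gas phase goes with the less negative charge on C1 at the transition state; in one further pair the barrier differs though that charge does not.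

Now the reaction energies. The calculation gives a reaction energy for the trifluoromethyl member of -50.6 kcal/mol in electronic energy between the separate, relaxed molecules of the two sides at ωB97M-V/def2-TZVP//B3LYP-D3(BJ)/def2-SVP in the gas phase. Next comes a reaction energy for the bromo member of -48.4 kcal/mol in electronic energy between the separate, relaxed molecules of the two sides at ωB97M-V/def2-TZVP//B3LYP-D3(BJ)/def2-SVP in the gas phase. Beside it stands a reaction energy for the chloro member of -47.9 kcal/mol in electronic energy between the separate, relaxed molecules of the two sides at ωB97M-V/def2-TZVP//B3LYP-D3(BJ)/def2-SVP in the gas phase. The remaining diene has a reaction energy for the fluoro member of -47.3 kcal/mol in electronic energy between the separate, relaxed molecules of the two sides at ωB97M-V/def2-TZVP//B3LYP-D3(BJ)/def2-SVP in the gas phase. Does the reaction energy go along with the barrier here?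

Among the four members, in every pair that differs in both, the lower barrier in electronic energy above the separated molecules at ωB97M-V/def2-TZVP//B3LYP-D3(BJ)/def2-SVP in the gas phase goes with the lower reaction energy between the separate, relaxed molecules of the two sides; in one further pair the barrier differs though the reaction energy does not.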